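What has to happen to the bonds in `C[SiH:8](C)[CH2:9]/[CH:5]=[CH:1]/c1ccccc1Cl>>C[SiH:8](C)[C@@H:1](c1ccccc1Cl)[CH:5]=[CH2:9]`, and how high is the barrier for it?

The bond to make is Si8-C1 and the bond to break is Si8-C9. As drawn, from left to right, this step is a 1,3-silyl shift of an allylsilane. Let us walk through the reactant atom by atom, beginning at silicon. Si8 carries four substituents: two methyl groups, one hydrogen and the methylene carbon C9. C9 bears two hydrogens and is joined by a single bond to C5. C5 bears one hydrogen and is joined by a double bond to C1, and that double bond is drawn trans. C1 bears one hydrogen and a benzene ring. The ring has six carbons, and a chlorine stands on the ring carbon next to the one bonded to C1, which gives an ortho-chlorophenyl group. The three carbons C9, C5 and C1 make up the allyl chain, with Si8 on its C9 end and the aryl ring on its C1 end.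

Now for the changes inside that chain. Two other bonds are affected: C9-C5 rises to a double bond, and C5-C1 drops to a single bond. The two methyl groups and the hydrogen stay on Si8, and the ring and its chlorine stay as drawn. Every hydrogen on the chain stays on its carbon.

What is new in the product `[CH2:9]=[CH:5][C@H:1](c1ccccc1Cl)[SiH:8](C)C` is the Si8-C1 bond and a terminal double bond, with C9 as its methylene end. C1 now bears Si8, one hydrogen, the aryl ring and C5, four different groups, and it is a stereocentre, drawn as one enantiomer.

Barriers from the reactant at its lowest located minimum, in electronic energy, in the gas phase, on geometries optimised at B3LYP-D3(BJ)/def2-SVP. 45.2 kcal/mol at M06-2X/def2-TZVP, 46.9 kcal/mol at ωB97M-V/def2-TZVP: this step's barrier moves by +1.7 kcal/mol between the two. The class's own record, 34 steps computed alike: a median move of +1.5 kcal/mol, eight of ten from +1.1 kcal/mol to +1.9 kcal/mol: this step lies inside that span. In eight of ten or more of these steps the class's median, added to the barrier at M06-2X/def2-TZVP, gave the barrier at ωB97M-V/def2-TZVP to within 0.4 kcal/mol: on a next step of the class computed alike allow for that much. Held against this step: the sum, 46.7 kcal/mol, lies 0.2 kcal/mol from the barrier at ωB97M-V/def2-TZVP, 46.9 kcal/mol: inside the allowance.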